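On the left of `COc1ccc([C:6](=[O:5])[CH:4]=[C:9]=[O:2])cc1.C[C:3]#[CH:1]>>COc1ccc(-[c:6]2[o:5][c:3](C)[cH:1][c:9](=[O:2])[cH:4]2)cc1`, C6 carries the methoxyphenyl group and, by a double bond, the carbonyl oxygen O5. Its neighbour C4 bears one hydrogen and is doubly bonded to C9, and C9 is doubly bonded to O2, so C4, C9 and O2 make up a ketene with the aryl ketone on C4. The partner is propyne: C3 carries the methyl group, C1 carries the terminal hydrogen, and a triple bond joins them.

Which atoms of the two partners meet? In the product O5 is bonded to C3, and C9 is bonded to C1. So two bonds form, O5-C3 and C9-C1, and they close a ring of six atoms: O5, C6, C4, C9, C1, C3. The chain O5, C6, C4, C9 brings four of these atoms and the alkyne brings two. The carbonyl oxygen therefore ends on the methyl-bearing carbon, and the ketene carbon ends on the carbon with the hydrogen.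

What becomes of the bonds already there? C3-C1 drops to a double bond. O5-C6 drops to a single bond, and so does C4-C9. C6-C4 rises to a double bond. O2 stays on C9 as the carbonyl oxygen of the ring.

Where do the groups end up? C6 still carries the methoxyphenyl group and C3 still carries the methyl group, so the two substituted carbons flank the ring oxygen O5. C4 and C1 each hold their one hydrogen and flank C9. No hydrogen moves and no atom leaves: the product holds every atom of both partners.

How high is the barrier to this step? Each number in a solvent rests on single points at the gas-phase geometries, in electronic energy at B3LYP-D3(BJ)/def2-SVP, and is set against the gas phase; the barrier is counted from the complex of the two partners; up to 0.5 kcal/mol counts as about the same. The calculation finds a barrier of 18.2 kcal/mol in the gas phase.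

Acetonitrile raises the barrier by 1.1 kcal/mol in the conductor-like model and raises it by 0.8 kcal/mol in SMD. Toluene raises the barrier by 0.6 kcal/mol in the conductor-like model and lowers it by 0.1 kcal/mol in SMD: the second counts as about the same as in the gas phase. In the conductor-like model the barrier comes out about the same in acetonitrile and in toluene: 0.5 kcal/mol apart.

Charges are IAO charges. The labelled atoms are O5, C6, C4, C9 and O2 of the ketene partner and C3 and C1 of propyne, and the bonds that change at them as drawn are O5-C3 and C9-C1, which form, and O5-C6, C6-C4, C4-C9 and C3-C1, whose drawn orders change. Signs aside, the labelled atoms bear 0.12 e more charge at the transition state than at the reactant end of the path. Take 100 steps computed alike whose labelled atoms bear over 0.10 e more charge, signs aside, at the transition state: acetonitrile in the conductor-like model lowers the barrier in 62 of them, leaves it about the same in 21 and raises it in 17; this step is among the 17 with the higher barrier; in SMD acetonitrile raises this step's barrier.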